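Could you walk me through what these two molecules do at their reacting atoms, and what barrier the step has?

Start with the drawing and the groups on the reacting atoms: `C/[N+:6]([CH2-:8])=[CH:4]/[C:9](C)=O.CO[C:3](C)=[CH2:2]>>CO[C@@:3]1(C)[C@@H:4]([C:9](C)=O)[N:6](C)[CH2:8][CH2:2]1`. The step drawn here, read from left to right, is a 1,3-dipolar cycloaddition of an azomethine ylide to an alkene.

In the ylide, N6 carries a methyl group and a positive formal charge. It is joined to C8, a methylene end with a negative formal charge, and by a double bond to C4, which holds one hydrogen and the carbonyl carbon C9. C9 bears a methyl group and the carbonyl oxygen. In the alkene, C3 carries a methoxy group and a methyl group, and C2 is a methylene end joined to C3 by the double bond. Two bonds form: C4-C3 and C8-C2. C3-C2 drops to a single bond. The link between N6 and C4 is drawn single in the product, and N6 and C8 carry no formal charge there. The atoms C3, C4, N6, C8 and C2 make up a five-membered ring in the product, with C3 and C4 as its two drawn stereocentres.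

The zero of every barrier is the separated molecules; the geometries are those optimised in the gas phase, and a solvent model enters by single-point energies on them; all barriers rest on electronic energies from B3LYP-D3(BJ)/def2-SVP. For this step a barrier of 2.7 kcal/mol in the gas phase stands beside one of 5.2 kcal/mol in a conductor-like polarizable continuum model of acetonitrile, and the shift is +2.5 kcal/mol. Taking the 168 counted steps of the class together, the shift of the barrier has +2.4 kcal/mol as its median and +1.6 kcal/mol to +3.5 kcal/mol as the span of eight in ten; this step, itself not counted, lies within that span. Should a further step of the class come up, the barrier in the gas phase plus 2.4 kcal/mol serves as the estimate of the one in the conductor-like model of acetonitrile, plus or minus 1.1 kcal/mol, the farthest that the span runs from its median; the margin takes up the spread of the shift: how near a continuum model comes to a real solvent is another matter. For the step at hand, 2.7 kcal/mol plus 2.4 kcal/mol gives 5.1 kcal/mol; the barrier computed in the conductor-like model of acetonitrile is 5.2 kcal/mol; the two lie 0.1 kcal/mol apart, inside the margin; had nothing been added, 2.5 kcal/mol would lie between the two.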